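Which groups sit on the reacting atoms in `N[C:2](C[NH:7][C:8](=O)O)=[O:4]>>N[C@@:2]1([O:4][C:8](=O)O)C[NH:7]1`? On the left, C2 is the carbon of a primary amide: it carries an amino group, the doubly bonded O4 and a methylene group. That methylene group links C2 to N7, a nitrogen with one hydrogen. N7 also carries C8, the carbon of a carbamic acid group, and C8 holds a doubly bonded oxygen and a hydroxyl group. The molecule is an open chain, with the amide at one end and the carbamic acid at the other. The step takes this one molecule to one product, and its reacting atoms are C2, O4, N7 and C8.

Its class: steps of two public data sets, computed anew, in which bonds between the same elements form, break and change their order in the same pattern.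

Which bonds change, and between which atoms? Two bonds form and one breaks. N7-C2 forms, a new bond from the nitrogen to the amide carbon. C8-O4 forms, a new bond from the carbamic acid carbon to the amide oxygen. The N7-C8 bond breaks, and C2-O4 drops to a single bond. The doubly bonded oxygen and the hydroxyl group on C8 take no part in these changes, and neither do the amino group on C2 or the methylene group.

What shape do the reacting atoms take at the saddle point? There N7, C8, O4 and C2 form a ring of four atoms.

What is new in the product? It has a three-membered aziridine ring made of C2, the methylene carbon and N7. C2 now bears the amino group and O4 on top of its two ring bonds, and it is a stereocentre as drawn. O4 links C2 to C8, which makes that end of the molecule a monoester of carbonic acid.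

Electronic energies in the gas phase, barriers from the minimum at the reactant end of the path; both levels on geometries from B3LYP-D3(BJ)/def2-SVP.

This step's barrier reads 82.1 kcal/mol at B3LYP/def2-SVP and 81.8 kcal/mol at B3LYP-D3(BJ)/def2-SVP, a move by -0.3 kcal/mol.

The 96 steps of its class computed alike show -0.3 kcal/mol in the median for that change, eight of ten between -1.0 kcal/mol and +0.2 kcal/mol: this step lies inside that span.

The class's median move, -0.3 kcal/mol, is small: what counts on a next step of this class computed alike is the allowance: the barrier at B3LYP/def2-SVP with the median added came within 0.7 kcal/mol of the barrier at B3LYP-D3(BJ)/def2-SVP in eight of ten or more of these steps.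

On this step itself 82.1 kcal/mol with the median added gives 81.8 kcal/mol, 0.0 kcal/mol from the 81.8 kcal/mol at B3LYP-D3(BJ)/def2-SVP: within that allowance; without the median added the miss is 0.3 kcal/mol; this step is itself among the 96 steps counted.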